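Look at the drawing with me, and start with the groups that sit on the reacting atoms: `COC(=O)[C:4](C)=[N+:8]=[N-:6].C[C:5](C)=[S:9]>>COC(=O)[C@@:4]1(C)[N:8]=[N:6][C:5](C)(C)[S:9]1`. What stands on C4 in the diazo compound `COC(=O)[C:4](C)=[N+:8]=[N-:6]`? You find a methyl group and a methyl ester group there, and C4 has a double bond to N8, with N6 at the end of the chain. N8 carries a formal positive charge and N6 a formal negative one. And what stands on C5 in its partner `C[C:5](C)=[S:9]`? You find two methyl groups, and C5 has a double bond to S9. The step drawn here, read from left to right, is a 1,3-dipolar cycloaddition of a diazo compound to a thiocarbonyl group.

What is new on the product side? Two molecules have become the single molecule `COC(=O)[C@@:4]1(C)[N:8]=[N:6][C:5](C)(C)[S:9]1`, and you can count two bonds that form: C4-S9, joining the sulfur to the carbon that bears the ester group, and N6-C5, joining the end nitrogen to the carbon that bears the two methyl groups. Which bonds are gone? As drawn, no bond breaks outright. C4-N8 drops to a single bond, and S9-C5 drops to a single bond. The result is a five-membered ring of C4, N8, N6, C5 and S9. What has become of the formal charges? Both are gone from the drawing. Look finally at C4: it now carries four different groups, and the product is drawn with one definite configuration at that atom.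

The class is one in which two molecules become one; both reaction energies are taken between the separate, relaxed molecules of the two sides, the reactant side's energy being taken off the product side's; a single level serves throughout, B3LYP-D3(BJ)/def2-SVP in the gas phase, for geometries and harmonic frequencies too; 298.15 K, every species an ideal gas at 1 atm. For this step the calculation gives a reaction energy of -24.6 kcal/mol in electronic energy and of -6.3 kcal/mol in free energy: its correction is +18.3 kcal/mol. By itself the entropy term is +16.0 kcal/mol: of two molecules' translation and rotation only one molecule's is left in the product; zero-point energy and thermal enthalpy make up the other +2.3 kcal/mol of the correction. Across all classes, over 22,021 computed steps in which two molecules become one (none larger than 28 non-hydrogen atoms), around a median of +18.1 kcal/mol, four in five of the corrections lie from +16.1 kcal/mol to +19.7 kcal/mol; where no class is known, add 18.1 kcal/mol to the electronic reaction energy and keep a margin of 2.0 kcal/mol. That margin comes from the classes counted, most of them cycloadditions, and does not hold for every class: many steps that join two molecules add only about 15 kcal/mol. The 71 steps counted for this class have their median correction at +17.6 kcal/mol, and four in five of the corrections lie between +16.5 kcal/mol and +18.5 kcal/mol; this step lies inside that range. The class's rule gives a further step's reaction energy in free energy as its electronic reaction energy plus 17.6 kcal/mol, give or take 1.1 kcal/mol, as far as that range reaches from the median; a margin here is on the correction alone, not on the reaction energy's own accuracy. Here the rule by the count of molecules yields -6.5 kcal/mol and the calculation -6.3 kcal/mol: a gap of 0.2 kcal/mol, inside that rule's margin of 2.0 kcal/mol. The class's rule, worked likewise: -24.6 kcal/mol plus 17.6 kcal/mol gives -7.0 kcal/mol, 0.7 kcal/mol from the computed -6.3 kcal/mol, inside the class's margin of 1.1 kcal/mol; the nearer estimate is the coarser one.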